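I read the drawn structures first. The amino member is `C=[C:4](N)[N:7](O)[C:8](N)=[O:9]`, and it gives `C=[C:4](N)[O:9]/[C:8](N)=[N:7]\O`. The hydrogen member is `C=[CH:4][N:7](O)[C:8](N)=[O:9]`, and it gives `C=[CH:4][O:9]/[C:8](N)=[N:7]\O`. In both reactants C4 is one end of a terminal double bond and is bonded to N7. N7 carries a hydroxyl group and is bonded to C8. C8 carries an amino group and the double bond to O9. In the product C4 is bonded to O9, and C8 is singly bonded to O9 and doubly bonded to N7. Two bonds to C4 change between the pictures: C4-O9 forms, N7-C4 breaks. The reacting atoms C4, N7, C8 and O9 make a ring of four atoms at the saddle point.

Now the one change. It sits on C4 itself, the atom that gives up one bond and takes on another. One member has hydrogen there, the other an amino group. What does that do to the barrier? How does each bond to C4 stand at the saddle point? Where does the charge sit?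

I need an energy convention before any energy: the level is B3LYP-D3/TZVP in the gas phase and the energies are given in electronic energy, unless something else is named; a barrier is counted from the reactant as the data set optimised it on its own. The energies are the RGD1 data set's own, at B3LYP-D3/TZVP; the set assigned each saddle point to its reaction with a trained classifier and reports no path followed from any of them at a DFT level; bond orders and charges are ours, at B3LYP-D3(BJ)/def2-SVP on the data set's geometries. I commit to the barrier question, and the calculation gives this answer: going from the hydrogen member to the amino member lowers the barrier in electronic energy at B3LYP-D3/TZVP in the gas phase (above the reactant as the data set optimised it on its own) by 4.9 kcal/mol, from 63.3 kcal/mol to 58.4 kcal/mol.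

Does the product side differ too? By the calculation, the reaction energy in electronic energy at B3LYP-D3/TZVP in the gas phase (between the molecules of the two sides, each as the data set optimised it on its own) for the hydrogen member, 17.7 kcal/mol, and that for the amino member, 18.4 kcal/mol, are about the same. On position, the transition state is central in both members.

Next the bonds, and for that a definition: by bond order is meant the Wiberg bond order in the IAO basis, by charge the IAO charge, at B3LYP-D3(BJ)/def2-SVP on the data set's geometries. The bond that C4 gives up is my next question. For it the calculation finds that the share of its change in bond order that N7-C4 has made at the transition state of the hydrogen member, 57%, is smaller than that at the transition state of the amino member, 66%. Then the bond that C4 takes on, where the share of its change in bond order that C4-O9 has made at the transition state of the amino member, 31%, is smaller than that at the transition state of the hydrogen member, 50%. Within the amino member, N7-C4 is further along than C4-O9 at the transition state of the amino member.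

Now the charges on the reacting atoms. I take the substituted carbon: by the calculation, the charge on C4 at the transition state of the amino member, 0.29 e, is more positive than that at the transition state of the hydrogen member, 0.09 e. I take the oxygen that binds to it: here the charge on O9 at the transition state of the hydrogen member, -0.42 e, is more positive than that at the transition state of the amino member, -0.51 e. I take the nitrogen that C4 gives up: there the charge on N7 at the transition state of the amino member, -0.27 e, is more negative than that at the transition state of the hydrogen member, -0.19 e.

Which charge on N7 goes with which barrier in this pair?

In this pair the lower barrier in electronic energy at B3LYP-D3/TZVP in the gas phase goes with the more negative charge on N7 at the transition state.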